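A: Start with the structures as drawn: `C[C:9](=[N:5]/N)/[C:4](C)=[CH:2]/O>>C[C:9]1=[C:4](C)[CH:2](O)[N:5]1N`. C2 carries the hydroxy group and a hydrogen, C4 and C9 each carry a methyl group, and N5 carries a second nitrogen.

B: And the other member?

A: It is `C/[CH:2]=[C:4](C)/[C:9](C)=[N:5]\N`, with a methyl group on C2 in place of the hydroxy group. Nothing else differs.

B: What happens to those atoms?

A: C2-N5 forms. C4-C2 drops to a single bond, C9-C4 rises to a double bond, and C9-N5 drops to a single bond. The drawn product has a ring of four atoms: C2, C4, C9 and N5.

B: The varied group therefore sits directly on an atom that gains a bond. What would one expect from the structures alone?

A: The forecaster reasoned that the oxygen lone pairs would donate into the conjugated chain of the open form. It reasoned that this would stabilise the reactant, and, mistakenly, that an internal contact between the hydroxy group and nitrogen could pin it down further; as drawn, the hydroxy group is trans to C9 and cannot reach either nitrogen. The forecaster expected that stabilisation to be gone at the transition state, with C2 tetrahedral. The forecaster thought that a methyl group would stabilise the open form and the product about equally. The forecaster concluded that the methyl member should have the lower barrier, and it guessed a size for the gap between the two.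

B: And the barriers?

A: The level is ωB97M-V/def2-TZVP//B3LYP-D3(BJ)/def2-SVP in the gas phase and the energies are given in electronic energy, unless something else is named; a barrier is counted from the minimum at the reactant end of the path. The blind forecast that the methyl member would have the lower barrier does not hold: the barrier in electronic energy above the minimum at the reactant end of the path at ωB97M-V/def2-TZVP//B3LYP-D3(BJ)/def2-SVP in the gas phase for the methyl member, 62.6 kcal/mol, is higher than that for the hydroxy member, 54.5 kcal/mol. On the size of the gap, the blind forecast of 3.0 kcal/mol for the gap by which the methyl member would lie below the other, both barriers taken in electronic energy above the minimum at the reactant end of the path at ωB97M-V/def2-TZVP//B3LYP-D3(BJ)/def2-SVP in the gas phase, came out 11.1 kcal/mol too large.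

B: Where does that leave the two members?

A: The barrier in electronic energy above the minimum at the reactant end of the path at ωB97M-V/def2-TZVP//B3LYP-D3(BJ)/def2-SVP in the gas phase of the hydroxy member lies 8.1 kcal/mol below that of the methyl member.

B: Now the transition states. Which bond do we ask about?

A: The group stands on C2. The new bond at that atom is C2-N5. In the calculation, C2-N5 at the transition state of the hydroxy member, 2.13 Å, is shorter than that bond at the transition state of the methyl member, 2.23 Å.

B: Where does the saddle point sit on each path?

A: The transition state is central in both members.

B: And where does the step end?

A: The reaction energy in electronic energy between the minima at the two ends of the path at ωB97M-V/def2-TZVP//B3LYP-D3(BJ)/def2-SVP in the gas phase for the hydroxy member, 15.1 kcal/mol, is lower than that for the methyl member, 16.2 kcal/mol.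

B: What do the energies from the method behind the geometries give?

A: The hydroxy member has a barrier for the hydroxy member of 55.7 kcal/mol in electronic energy above the minimum at the reactant end of the path at B3LYP-D3(BJ)/def2-SVP in the gas phase. The methyl member has a barrier for the methyl member of 59.9 kcal/mol in electronic energy above the minimum at the reactant end of the path at B3LYP-D3(BJ)/def2-SVP in the gas phase.

B: Does the C2-N5 distance go along with the barrier here?

A: In this pair the lower barrier in electronic energy above the minimum at the reactant end of the path at ωB97M-V/def2-TZVP//B3LYP-D3(BJ)/def2-SVP in the gas phase goes with the shorter C2-N5 distance at the transition state.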